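`[CH:4]#[N+:2][CH2-:3].CC[N:9]=[C:5](C)C`

An ethyl group sits on N9 and two methyl groups sit on C5, the two atoms of the imine's double bond; in the other partner, C4 carries one hydrogen and C3 carries two: `[CH:4]#[N+:2][CH2-:3].CC[N:9]=[C:5](C)C>>CC[N:9]1[CH2:3][N:2]=[CH:4][C:5]1(C)C`.

As drawn, from left to right, this step is a 1,3-dipolar cycloaddition of a nitrile ylide to an imine.

What is each molecule? The left partner, `[CH:4]#[N+:2][CH2-:3]`, is a chain of three heavy atoms: C4, N2 and C3. C4 is triply bonded to N2, which carries a positive formal charge; C3, a methylene end, carries a negative one. The imine `CCN=C(C)C` is neutral. The product `CCN1CN=CC1(C)C` is a single neutral molecule, a five-membered ring of three carbons and two nitrogens.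

Which bonds are new on the product side? C4-C5 forms, joining the carbon end of the ylide to the imine carbon. C3-N9 forms, joining the methylene end to the imine nitrogen.

Which bonds are gone? C5-N9 drops to a single bond. The triple bond at C4 is a double bond in the product. The formal charges on N2 and C3 are gone as well.

A single level serves throughout, B3LYP-D3(BJ)/def2-SVP in the gas phase, for geometries and harmonic frequencies too; throughout this class two molecules become one; both reaction energies are taken between the separate, relaxed molecules of the two sides, the reactant side's energy being taken off the product side's; 298.15 K, every species an ideal gas at 1 atm.

The electronic reaction energy of this step, -59.2 kcal/mol, becomes -39.1 kcal/mol in free energy: the correction amounts to +20.1 kcal/mol.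

+15.4 kcal/mol is the entropy term by itself: two freely moving molecules have become one, which trades translation and rotation for vibration; zero-point energy and thermal enthalpy make up the other +4.7 kcal/mol of the correction.

Over 22,021 computed steps of every class in which two molecules become one (up to 28 non-hydrogen atoms), around a median of +18.1 kcal/mol, four in five of the corrections lie from +16.1 kcal/mol to +19.7 kcal/mol; where no class is known, add 18.1 kcal/mol to the electronic reaction energy and keep a margin of 2.0 kcal/mol. The margin is too narrow for some kinds of joining, though, whose correction is only about 15 kcal/mol.

+19.3 kcal/mol is the median correction of 45 counted steps of this one class; four in five of them lie from +18.7 kcal/mol to +20.1 kcal/mol; the step told here stands at the upper end of that range.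

With the class known, add 19.3 kcal/mol to a further step's electronic reaction energy to get the one in free energy, with a margin of 0.8 kcal/mol (how far that range reaches from its median); both margins are on the correction between the two kinds of energy, neither on the level's own error.

On this step the coarser rule gives -41.1 kcal/mol against -39.1 kcal/mol computed: 2.0 kcal/mol apart, inside the coarser rule's margin of 2.0 kcal/mol.

By the class's rule the estimate is -59.2 kcal/mol plus 19.3 kcal/mol, or -39.9 kcal/mol: a gap of 0.8 kcal/mol to the computed -39.1 kcal/mol, inside that rule's margin of 0.8 kcal/mol; of the two the class's rule lands nearer.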